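Question: when the nitrile oxide `Br[C:8]#[N+:1][O-:3]` adds across the ring double bond of `C[C:9]1=[CH:7]C1`, which of the two orientations has which barrier, and what sets their transition states apart?

Start with the groups on the reacting atoms. In the nitrile oxide, C8 carries the bromine and is triply bonded to N1, which bears the formal positive charge. O3 sits at the other end with the formal negative charge. In the three-membered ring, C9 carries the methyl group and C7 carries a hydrogen. Both are also joined to the ring methylene group. The two ends of each molecule are unlike, so two orientations can be drawn.

On the methyl-bearing carbon at oxygen path, C8-C7 forms and O3-C9 forms, giving `C[C@:9]12C[C@H:7]1[C:8](Br)=[N:1][O:3]2`. On the methyl-bearing carbon at carbon path, C8-C9 forms and O3-C7 forms, giving `C[C@:9]12C[C@H:7]1[O:3][N:1]=[C:8]2Br`. On either path the reacting atoms form a ring of five atoms at the transition state. In both products C8-N1 drops to a double bond and the former ring double bond between C7 and C9 drops to a single bond.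

From the structures alone, the forecaster reasoned that the methyl group should push the density of the double bond toward C7. It thought that C8 would be the end of the nitrile oxide with the greater share in the accepting orbital, and that C8 would want the tighter contact. Oxygen was thought to be more tolerant of a substituted partner. The forecaster argued that joining C8 to C9 would also bring the bromine and the methyl group toward each other. The forecaster expected that the methyl-bearing carbon at oxygen path would have the lower barrier. It reasoned that so reactive an alkene should give early transition states, so the gap between the paths should be moderate.

For the energies, what follows is electronic energy at ωB97M-V/def2-TZVP on geometries from B3LYP-D3(BJ)/def2-SVP in the gas phase wherever nothing else is named, with each barrier counted from the separated molecules. The order of the barriers: the blind forecast that the methyl-bearing carbon at oxygen path would have the lower barrier holds: the barrier in electronic energy above the separated molecules at ωB97M-V/def2-TZVP//B3LYP-D3(BJ)/def2-SVP in the gas phase on the methyl-bearing carbon at carbon path, 9.3 kcal/mol, is higher than that on the methyl-bearing carbon at oxygen path, 7.6 kcal/mol. As for its size, the blind forecast of 2.5 kcal/mol for the gap by which the methyl-bearing carbon at oxygen path would lie below the other, both barriers taken in electronic energy above the separated molecules at ωB97M-V/def2-TZVP//B3LYP-D3(BJ)/def2-SVP in the gas phase, came out 0.8 kcal/mol too large, which counts as a hit.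

Now follow each path to its saddle point. For charges and for bond progress, charges are IAO charges and bond orders are Wiberg bond orders in the IAO basis, at B3LYP-D3(BJ)/def2-SVP. The optimised structure of the one path has C8-C7 at 2.34 Å and O3-C9 at 2.53 Å at the transition state of the methyl-bearing carbon at oxygen path. Its ring carbons carry -0.19 e on C7 and 0.06 e on C9. The other saddle point shows C8-C9 at 2.37 Å and O3-C7 at 2.43 Å at the transition state of the methyl-bearing carbon at carbon path, and there C8-C9 and O3-C7 are about equally far along at the transition state of the methyl-bearing carbon at carbon path. Its ring carbons carry 0.00 e on C9 at the transition state of the methyl-bearing carbon at carbon path and -0.13 e on C7. Where along the reaction do these structures lie? In the calculation, the transition state is early in both paths. On the bromine-bearing carbon, the charge on C8 at the transition state of the methyl-bearing carbon at oxygen path, -0.14 e, and that at the transition state of the methyl-bearing carbon at carbon path, -0.15 e, are about the same.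

The product side comes next: the reaction energy in electronic energy between the separate, relaxed molecules of the two sides at ωB97M-V/def2-TZVP//B3LYP-D3(BJ)/def2-SVP in the gas phase on the methyl-bearing carbon at carbon path, -81.2 kcal/mol, is higher than that on the methyl-bearing carbon at oxygen path, -83.0 kcal/mol. At the level of the geometries themselves, the barrier in electronic energy above the separated molecules at B3LYP-D3(BJ)/def2-SVP in the gas phase on the methyl-bearing carbon at oxygen path, 3.4 kcal/mol, is lower than that on the methyl-bearing carbon at carbon path, 4.7 kcal/mol.

The answer to the question is then given from the common zero of the two separated molecules: the barrier in electronic energy above the separated molecules at ωB97M-V/def2-TZVP//B3LYP-D3(BJ)/def2-SVP in the gas phase of the methyl-bearing carbon at carbon path lies 1.7 kcal/mol above that of the methyl-bearing carbon at oxygen path, and the methyl-bearing carbon at oxygen path is favoured over the methyl-bearing carbon at carbon path, of the paths computed.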